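The cyclobutyl member: `C=C/[CH:6]=[CH:7]\[CH:1]=[CH:5]/[CH2:3]C1CCC1>>C=C[CH2:6]/[CH:7]=[CH:1]\[CH:5]=[CH:3]\C1CCC1`

The ethoxycarbonyl member: `C=C/[CH:6]=[CH:7]\[CH:1]=[CH:5]/[CH2:3]C(=O)OCC>>C=C[CH2:6]/[CH:7]=[CH:1]\[CH:5]=[CH:3]\C(=O)OCC`

Each of the two reactions drawn here, read from left to right, is a [1,5]-sigmatropic hydrogen shift.

The cyclobutyl member and the ethoxycarbonyl member share the same open chain of seven carbon atoms: a conjugated triene with a vinyl group on C6, double bonds at C7-C6 and C5-C1, and a saturated carbon, C3, bonded to C5. C3 carries the hydrogen H3 that shifts. In each reaction the bond H3-C6 forms and the bond H3-C3 breaks; C3 and C6 are the two ends of the five-carbon stretch C3, C5, C1, C7, C6. In the same step C3-C5 rises to a double bond, C1-C7 rises to a double bond, C5-C1 drops to a single bond and C7-C6 drops to a single bond. The one group that differs stands directly on C3, the atom whose bond to H3 breaks. The cyclobutyl member has there a saturated ring of four carbon atoms, attached through one ring carbon. The ethoxycarbonyl member has there an ester group, attached through its carbonyl carbon. Each product holds C6 as a methylene carbon between the vinyl group and a conjugated diene with double bonds at C1-C7 and C3-C5, and the varied group stands on C3 of that diene.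

At 1.0 kcal/mol or less a gap counts as too close to call; the numbers compared are barriers at B3LYP-D3(BJ)/def2-SVP in the gas phase; for either member a barrier is the height above the reactant at its lowest located minimum; both kinds of energy rest on the geometries computed at B3LYP-D3(BJ)/def2-SVP, and the harmonic frequencies are computed there too; zero-point-corrected means that the zero-point energy of the harmonic vibrations is added to the electronic energy.

In electronic energy one finds a barrier of 39.7 kcal/mol for the cyclobutyl member and of 36.4 kcal/mol for the ethoxycarbonyl member; between the two lies a gap of 3.3 kcal/mol, the ethoxycarbonyl member being the lower.

The barriers in the zero-point-corrected energy are 36.2 kcal/mol for the cyclobutyl member and 32.9 kcal/mol for the ethoxycarbonyl member: the two lie 3.3 kcal/mol apart, and the ethoxycarbonyl member has the lower barrier.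

From electronic energy to the zero-point-corrected energy the cyclobutyl member's barrier moves by -3.5 kcal/mol and the ethoxycarbonyl member's by -3.5 kcal/mol: taken as the ethoxycarbonyl member's barrier less the cyclobutyl member's, the gap is -3.3 kcal/mol before the change and after, the same to the tenth.

Taking the counted pairs of the class together, 243 pairs of 139 reactions, a barrier's move has a median size of 3.2 kcal/mol, a gap's move one of 0.1 kcal/mol, and eight of ten gaps move by no more than 0.2 kcal/mol; taken over the 113 pairs whose gap is called in electronic energy: the same order in the zero-point-corrected energy in 110, the other order in none, too close to call in 3; this pair is among those counted.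

If a further pair of this class is in question, take the gap in electronic energy as the estimate of the gap in the zero-point-corrected energy, usually to within 0.2 kcal/mol; the barriers themselves move at least twice as far: 3.2 kcal/mol in the median against 0.1 kcal/mol; what is counted is what the change of the kind of energy does to a pair's gap, not the error of the harmonic treatment.

For this pair the gap's move is 0.0 kcal/mol: within the 0.2 kcal/mol that covers eight cases of ten; and the order stands: the lower barrier is the ethoxycarbonyl member's in electronic energy and in the zero-point-corrected energy.

How often such an estimate holds was counted on some computed cases of the class; for further cases it may hold less often.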